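`CC[C:1]#[N+:4][O-:5].C[C:7]#[CH:8]>>CC[c:1]1[n:4][o:5][c:7](C)[cH:8]1`

`CC[C:1]#[N+:4][O-:5].COC[C:7]#[CH:8]>>CC[c:1]1[n:4][o:5][c:7](COC)[cH:8]1`

The two reactions shown share their class: either one, taken from left to right as drawn, is a 1,3-dipolar cycloaddition of a nitrile oxide to an alkyne.

The single change between the two structures is the group on C7: a methyl group in the methyl member, a methoxymethyl group in the methoxymethyl member. On the left-hand side of each reaction stand two separate molecules. One is the same nitrile oxide in both members, with an ethyl group on C1, a triple bond C1-N4, a positive formal charge on N4 and a negative formal charge on O5. The other is a terminal alkyne with a triple bond C8-C7, a hydrogen on C8 and the varied group on C7. On the right-hand side stands one molecule, an isoxazole whose five-membered ring runs C1, N4, O5, C7, C8. In both members this ring holds two bonds absent from the left-hand side: C1-C8 and O5-C7. C1-N4 and C8-C7 are triple bonds on the left and double bonds in the ring as drawn, and the formal charges on N4 and O5 are gone. The changed group stands directly on C7, an atom whose bonds change: the alkyne carbon on the left, the ring carbon bonded to O5 and C8 on the right. In the methoxymethyl member a methylene carbon joins C7, and the ether oxygen stands two bonds from C7.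

Either member's reaction energy is a difference between the separate, relaxed molecules of the two sides: right-hand side less left-hand side; the same structures, those optimised at B3LYP-D3(BJ)/def2-SVP, are used at both levels; lower means further towards the negative; at 1.0 kcal/mol or less apart, two reaction energies are too close to call; neither the kind of energy nor the medium changes: each number is an electronic reaction energy in the gas phase.

The methyl member's reaction energy at B3LYP/def2-SVP amounts to -76.6 kcal/mol, the methoxymethyl member's to -77.3 kcal/mol; with a difference of 0.7 kcal/mol no lower member is named.

Taken at B3LYP-D3(BJ)/def2-SVP, the reaction energy is -81.6 kcal/mol in the methyl member's case and -82.8 kcal/mol in the methoxymethyl member's; the methoxymethyl member's reaction energy is the lower of the two, by 1.2 kcal/mol.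

The difference, the methoxymethyl member's reaction energy less the methyl member's, is what a formal exchange would cost or give: the methoxymethyl member's reaction forwards together with the methyl member's backwards.

As the level changes, the methyl member's reaction energy shifts by -5.0 kcal/mol, the methoxymethyl member's by -5.5 kcal/mol; the difference between the two changes by 0.5 kcal/mol, from -0.7 kcal/mol to -1.2 kcal/mol.

From 82 reactions of this class 101 pairs were formed and counted: one reaction energy shifts by 6.1 kcal/mol and a pair's difference by 0.4 kcal/mol (median sizes); in eight pairs out of ten the difference changes by 1.1 kcal/mol at most; for the 61 pairs that can be ranked at B3LYP/def2-SVP, the ranking at B3LYP-D3(BJ)/def2-SVP is the same in 53, reversed in none and too close to call in 8; this pair was itself counted.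

If a further pair from the class is to be judged, the difference at B3LYP/def2-SVP is kept as the estimate at B3LYP-D3(BJ)/def2-SVP, with 1.1 kcal/mol either way covering eight cases out of ten; of the 61 ranked pairs the ranking survives in 53; the 0.4 kcal/mol of a difference compares with 6.1 kcal/mol for a reaction energy on its own: at least double; whether either level is right in itself, these counts do not say.

For this pair the rule is off by 0.5 kcal/mol, a miss within the 1.1 kcal/mol that covers eight pairs in ten; at B3LYP/def2-SVP no lower member can be named, while at B3LYP-D3(BJ)/def2-SVP the methoxymethyl member lies lower.

How often such an estimate holds was counted on some computed cases of the class; for further cases it may hold less often.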